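`O=[C:5]1[CH2:2][C:9](c2ccc(F)cc2)=[CH:7][CH2:4][O:6]1>>O=[C:5]=[O:6].Fc1ccc([C:9](=[CH2:2])[CH:7]=[CH2:4])cc1`

`O=[C:5]1[CH2:2][CH:9]=[CH:7][CH2:4][O:6]1>>O=[C:5]=[O:6].[CH2:2]=[CH:9][CH:7]=[CH2:4]`

As drawn, from left to right, either reaction is a retro-hetero-Diels-Alder loss of carbon dioxide from a 3,6-dihydro-2-pyranone to a diene.

The single change between the two structures lies on C9: the 4-fluorophenyl member carries a 4-fluorophenyl group there, the hydrogen member a hydrogen atom. Each reactant is a six-membered ring with one ring oxygen. Round that ring, C5 is the carbonyl carbon of the ester group and is bonded to O6 and to the methylene carbon C2; C2 is bonded to C9; C9 and C7 share the ring's carbon-carbon double bond; the methylene carbon C4 links C7 to O6. In both reactions two ring bonds break, C2-C5 and C4-O6, and the drawing shows no new bond between atoms not already bonded. C2-C9 rises to a double bond, C7-C4 rises to a double bond, and C9-C7 drops to a single bond. O6-C5 rises to a double bond. C9 belongs to neither bond that breaks; it stands directly next to C2, one end of the bond to C5. The products are carbon dioxide, made of C5, O6 and the carbonyl oxygen, and a diene with the chain C2, C9, C7, C4, which keeps its member's group on C9.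

Both kinds of energy rest on the geometries computed at B3LYP-D3(BJ)/def2-SVP, and the harmonic frequencies are computed there too; which barrier is the lower is said only for gaps over 1.0 kcal/mol; the level and the medium stay the same throughout: B3LYP-D3(BJ)/def2-SVP, in the gas phase; a barrier means, for both members, the height above the reactant at its lowest located minimum; for the free energies every molecule counts as an ideal gas at 1 atm and 298.15 K. In electronic energy one finds a barrier of 38.4 kcal/mol for the 4-fluorophenyl member and of 40.3 kcal/mol for the hydrogen member; the 4-fluorophenyl member's is the lower by 1.9 kcal/mol. For the 4-fluorophenyl member the barrier in free energy is 36.2 kcal/mol, for the hydrogen member it is 38.5 kcal/mol; the gap is 2.3 kcal/mol, and the lower barrier is the 4-fluorophenyl member's. From electronic energy to free energy the 4-fluorophenyl member's barrier moves by -2.2 kcal/mol and the hydrogen member's by -1.8 kcal/mol; the gap between the two, counted as the hydrogen member's barrier less the 4-fluorophenyl member's, changes from +1.9 kcal/mol to +2.3 kcal/mol, by 0.4 kcal/mol. With 387 pairs of 306 reactions of this class counted, by size, the median move is 2.1 kcal/mol for a barrier and 0.5 kcal/mol for a gap, and eight gaps of ten move by 1.1 kcal/mol or less; among the 267 pairs with a called gap in electronic energy the order is the same in free energy for 242, the other way round for 1 and too close to call for 24; the count holds this pair too. With a further pair of the class in view, the estimate of the gap in free energy is the gap in electronic energy, to within 1.1 kcal/mol in eight cases of ten; against a gap's 0.5 kcal/mol, a barrier's own median move is 2.1 kcal/mol: twice as much or more; these numbers are on the change of the kind of energy alone, not on how true the harmonic treatment is. For this pair the gap's move is 0.4 kcal/mol: within the 1.1 kcal/mol of eight in ten; the order of the two holds, with the 4-fluorophenyl member the lower in electronic energy as in free energy.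

How often such an estimate holds was counted on some computed cases of the class; for further cases it may hold less often.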